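Begin with what the drawing shows and accept nothing further: `Fc1ccc([C:7]#[N+:5][CH2-:2])cc1.c1csc([C:9]#[CH:1])c1>>Fc1ccc([C:7]2=[N:5][CH2:2][CH:1]=[C:9]2c2cccs2)cc1`. C7 carries a benzene ring with a fluorine atom para to the point of attachment. C7 is joined by a triple bond to N5, which bears the formal positive charge. N5 is bonded to C2, a methylene end with the formal negative charge. In the other molecule, C9 carries a thiophene ring, attached through the ring carbon next to sulfur. C9 is joined by a triple bond to C1, and C1 holds the one hydrogen of the alkyne.

The product holds a five-membered ring with one nitrogen. Its members are C7, N5, C2, C1 and C9. Two bonds form, C7-C9 and C2-C1. C9-C1, triple in the alkyne, is drawn double in the ring, and C7-N5 likewise goes from triple to double. The fluorophenyl ring stays on C7 and the thiophene ring stays on C9, and these two carbons are now neighbours. C1 keeps its hydrogen and stands next to C2.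

The step drawn here, read from left to right, is a 1,3-dipolar cycloaddition of a nitrile ylide to an alkyne.

The drawing says nothing on how high the way across is, or where along it the atoms stand at its top; for those the calculation is the only witness. For all that comes, unless the sentence names something else, read every energy as electronic energy at B3LYP-D3(BJ)/def2-SVP in the gas phase and every barrier as measured from the complex of the two partners. Also, by bond order is meant the Wiberg bond order in the IAO basis.

What separates C7 from C9, and C2 from C1, at a point near the start of the stretch? In the calculation, the point at 2% of the stretch of the path in which the bonds change has an electronic energy at B3LYP-D3(BJ)/def2-SVP in the gas phase of 8.6 kcal/mol above the complex of the two partners, with 2.75 Å for C7-C9 (bond order 0.05), 2.78 Å for C2-C1 (0.07).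

Where does the transition state lie? As computed, the transition state lies at 26% of the stretch of the path in which the bonds change. How high is it? The climb to it comes out as a barrier of 12.0 kcal/mol at B3LYP-D3(BJ)/def2-SVP in the gas phase, in electronic energy, above the complex of the two partners, with a barrier of 13.3 kcal/mol at ωB97M-V/def2-TZVP//B3LYP-D3(BJ)/def2-SVP in the gas phase, in electronic energy, above the complex of the two partners beside it. How far have the two forming bonds come at the transition state? At the transition state the two forming bonds stand, on average, at 19% of their change in bond order; under 40% counts as early and over 60% as late, so it is early; the per cent of the stretch measures something else, the place on the way.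

And what do C7-C9 and C2-C1 look like further along the stretch? On the computed path, the point at 50% of the stretch of the path in which the bonds change has an electronic energy at B3LYP-D3(BJ)/def2-SVP in the gas phase of 0.2 kcal/mol above the complex of the two partners, with 2.32 Å for C7-C9 (bond order 0.44), 2.01 Å for C2-C1 (0.65). By calculation, from the point at 50% of that stretch the energy has 81.9 kcal/mol yet to fall to the minimum at the product end of the path. The step as a whole carries a -81.7 kcal/mol reaction energy at B3LYP-D3(BJ)/def2-SVP in the gas phase, in electronic energy, between the minima at the two ends of the path.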